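The reactant end of the path holds two molecules, the azomethine ylide `C/[N+:6]([CH2-:3])=[CH:2]/C` and the alkyne `CS[C:1]#[CH:9]`. The reaction as drawn is `C/[N+:6]([CH2-:3])=[CH:2]/C.CS[C:1]#[CH:9]>>CS[C:1]1=[CH:9][CH2:3][N:6](C)[C@H:2]1C`.

The step drawn here, read from left to right, is a 1,3-dipolar cycloaddition of an azomethine ylide to an alkyne.

In the ylide, N6 carries a methyl group and a formal positive charge; it is bonded to C3, a methylene end with a formal negative charge, and doubly bonded to C2, which bears a methyl group and one hydrogen. In the alkyne, C1 carries a methylthio group, the sulfur standing between C1 and a methyl group, and C9 carries one hydrogen; a triple bond joins the two carbons. Of the atoms that react, C2, C3 and N6 belong to the ylide, C1 and C9 to the alkyne.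

Reading across the drawing, two bonds form, C2-C1 and C3-C9. C2-N6, double in the ylide, drops to a single bond. C1-C9, triple in the alkyne, stands as a double bond in the product. The new ring holds five atoms: C1, C9, C3, N6 and C2. In the product C3 is a methylene group bonded to N6 and C9, and C9 keeps its one hydrogen. The methylthio group stays on C1, the two methyl groups stay on N6 and C2, C2 is a stereocentre as drawn, and the product carries no formal charge.

Energies and bond orders along the path come next. Unless something else is named, barriers are counted from the complex of the two partners and given in electronic energy, in the gas phase, at B3LYP-D3(BJ)/def2-SVP. The bond orders are of Wiberg's kind, in the IAO basis.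

Where does the transition state lie? The transition state lies at 20% of the stretch of the path in which the bonds change. The pairs to look at are C2 with C1 and C3 with C9: 20% of the way along the stretch of the path in which the bonds change, the electronic energy at B3LYP-D3(BJ)/def2-SVP in the gas phase lies 2.2 kcal/mol above the complex of the two partners; C2-C1 measures 2.61 Å (bond order 0.16), C3-C9 measures 2.45 Å (0.23).

How high is the barrier? The calculation gives a 2.2 kcal/mol barrier in electronic energy above the complex of the two partners at B3LYP-D3(BJ)/def2-SVP in the gas phase, and next to it stands a 3.1 kcal/mol barrier in electronic energy above the complex of the two partners at ωB97M-V/def2-TZVP//B3LYP-D3(BJ)/def2-SVP in the gas phase.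

How far have the forming bonds changed at the transition state? At the transition state the two forming bonds stand, on average, at 16% of their change in bond order; under 40% counts as early and over 60% as late, so it is early; the per cent of the stretch measures something else, the place on the way. Along the path the bonds change in one stage.

How do the pairs C2 with C1 and C3 with C9 stand towards the close of the stretch? 99% of the way along the stretch of the path in which the bonds change, the electronic energy at B3LYP-D3(BJ)/def2-SVP in the gas phase lies 61.2 kcal/mol below the complex of the two partners; C2-C1 measures 1.62 Å (bond order 0.92), C3-C9 measures 1.55 Å (0.98).

From the point at 99% of that stretch the energy has 17.6 kcal/mol yet to fall to the minimum at the product end of the path. The step has a -78.8 kcal/mol reaction energy in electronic energy between the minima at the two ends of the path at B3LYP-D3(BJ)/def2-SVP in the gas phase.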